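The first thought on seeing `COC(OC)[C:7]1=[CH:9][CH2:6][C:5]1=O>>COC(OC)[C:7]([CH:9]=[CH2:6])=[C:5]=O` goes to the four-membered ring with its carbonyl carbon. C5 carries the oxygen, C6 is the ring methylene, C9 the ring methine, and C7 bears the dimethoxymethyl group. C5-C6 breaks. C7-C9 drops to a single bond, while C9-C6 and C5-C7 each rise to a double bond. C5 ends up as the central carbon of the ketene, bonded to C7 and to oxygen. As drawn, from left to right, this step is an electrocyclic ring opening of a cyclobutenone to a vinylketene.

What should somebody with only these structures make of the barrier? The forecaster reasoned that the oxygen on C5 would make this opening easier than that of a plain hydrocarbon ring. It reasoned that the forming ketene should gain stabilization and that C5 could accept electron density from the breaking bond. The forecaster assumed that the dimethoxymethyl group on C7 would neither conjugate strongly nor take part in the breaking bond. It expected that group to shift the barrier only slightly, perhaps with a touch of polarization at the transition state. The forecaster expected a barrier a little below that of the unsubstituted parent.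

What should the transition state look like? The forecaster expected C5-C6 to stretch clearly on the way up. It pictured C6 rotating during the breaking of that bond. The forecaster concluded that the transition state should be central.

Now to the calculation, and to the height of the climb. What follows is electronic energy at ωB97M-V/def2-TZVP on geometries from B3LYP-D3(BJ)/def2-SVP in the gas phase wherever nothing else is named, with each barrier counted from the reactant at its lowest located minimum. For this step the calculation gives a barrier in electronic energy above the reactant at its lowest located minimum at ωB97M-V/def2-TZVP//B3LYP-D3(BJ)/def2-SVP in the gas phase that comes to 27.8 kcal/mol. The blind forecast of 27.0 kcal/mol for the barrier in electronic energy above the reactant at its lowest located minimum at ωB97M-V/def2-TZVP//B3LYP-D3(BJ)/def2-SVP in the gas phase came out 0.8 kcal/mol too low, which counts as a hit.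

How do the two ends of the step compare? Set against each other, they come to a -3.2 kcal/mol reaction energy in electronic energy between the separate, relaxed molecules of the two sides at ωB97M-V/def2-TZVP//B3LYP-D3(BJ)/def2-SVP in the gas phase. Between them, the path runs in one stage; the saddle point has a single imaginary frequency of 690i cm-1.

How far does C5-C6 stretch along the path? The optimised structures have C5-C6 at 1.57 Å at the reactant end of the path and C5-C6 at 2.08 Å at the transition state. The forecast of 2.15 Å for C5-C6 came out 0.07 Å too long, which counts as a hit.

What happens to the charges at the two carbons of that bond? Bond orders are Wiberg bond orders in the IAO basis and charges are IAO charges, at B3LYP-D3(BJ)/def2-SVP. The carbonyl end of the bond shows a charge of 0.38 e on C5 at the reactant end of the path and a charge of 0.40 e on C5 at the transition state. The methylene end shows a charge of -0.30 e on C6 at the reactant end of the path and a charge of -0.37 e on C6 at the transition state.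

And how far have the bonds come at the saddle point? The bond that breaks stands with a C5-C6 bond order of 0.46. The three remaining ring bonds show a C5-C7 bond order of 1.28, a C9-C6 bond order of 1.34 and a C7-C9 bond order of 1.44. C5-C6 stands at 53% of its change in bond order. On the look of this saddle point, the blind forecast that the transition state would be central holds: this is a central transition state.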